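The forecaster saw the drawn step and the bonds that change, and it saw no number of the calculation. The step as drawn is `c1c(OCCOc2c(cc(cc2[CH:7]=[O:8])Cl)Cl)ccc(c1)[C@H](C)CC.[C@@H]1([N:2](CCC1)[C:4]1CCOC[CH:11]=1)[C:1]([OH:6])=O>>c1(cc([C@@H:7]([C@H:11]2/[C:4](=[N+:2]3/[C@@H](CCC3)[C:1](=O)[O-:6])CCOC2)[OH:8])c(c(Cl)c1)OCCOc1ccc([C@H](C)CC)cc1)Cl`. The change drawn is an addition of a proline enamine to an aldehyde. The substrate carries the aldehyde group, C7 doubly bonded to O8, on a benzene ring that also bears two chlorine atoms and an ether oxygen. In the pyranone proline enamine, N2 belongs to the five-membered proline ring and is bonded to C4, while C4 and C11 share a double bond inside a six-membered ring that holds one oxygen atom. The acid group of the same molecule has H6 on O6. Two bonds form, C7-C11 and O8-H6, and one breaks, H6-O6. In the product C4-C11 becomes single, N2-C4 rises to a double bond and C7-O8 becomes single. The product has a formal positive charge on N2 and a formal negative charge on O6.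

The forecaster pictured one concerted step in which C11 would attack C7 and the acid would deliver H6 to O8. It reasoned that the acid would both hold and activate the carbonyl group in a compact cyclic arrangement. The forecaster argued that the barrier would reflect mainly the formation of the carbon-carbon bond and the separation of charge. The forecaster thought that the two chlorine atoms would make the aldehyde more electrophilic, while the ortho ether oxygen would donate some density. It reasoned that the ring oxygen of the pyran would slightly reduce the nucleophilicity of the enamine through its inductive pull. The forecaster concluded that general acid assistance would avoid a naked alkoxide, and that the barrier would gain from this. For the new carbon-carbon bond it expected a transition state between fairly early and middling, since it judged the enamine a strong donor and the carbonyl group activated. C7-C11 should be clearly stretched relative to a finished single bond. The forecaster reasoned that negative charge would build on O8, and that the carboxylate would be a good partner for releasing the proton. H6 should therefore sit between the two oxygens but nearer O8.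

Energies and coordinates were taken from the neural network potential OrbMol v2. The scale is gas-phase electronic energy, from the two partners' complex. For the step as drawn, the computation yields a barrier that comes to 18.1 kcal/mol. The blind forecast of 11.0 kcal/mol for the barrier turned out 7.1 kcal/mol too low. The step as a whole comes with a reaction energy that comes to 0.8 kcal/mol between the minima at either end. The start is one located arrangement of the partners, in one conformer, which need not be the lowest.

The geometry of the saddle point is the next question, beginning with the new carbon-carbon contact. The optimised transition state has C7-C11 measuring 1.97 Å in the transition structure. The guess of 1.95 Å for C7-C11 ended up 0.02 Å too short. The product has C7-C11 at 1.57 Å at the product end.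

GFN2-xTB supplied the bond orders, of Wiberg's kind. Around the enamine, the transition state carries a C7-C11 bond order of 0.43 at the saddle point, along with a C4-C11 bond order of 1.31 and an N2-C4 bond order of 1.38. On the side of the aldehyde and the acid group, the same structure has a C7-O8 bond order of 1.44 and an O6-C1 bond order of 1.23.

That leaves H6 and its two oxygen neighbours. The reactant side has H6-O6 at 0.98 Å in the path's first minimum. For the two bonds to this hydrogen, the saddle point has an H6-O6 bond order of 0.69 at the saddle and an O8-H6 bond order of 0.14. H6-O6 in the transition structure, 1.02 Å, is shorter than O8-H6, 1.54 Å. The guess that H6 would sit nearer O8 did not hold. The blind forecast of 1.25 Å for O8-H6 in the transition structure lay 0.29 Å too short. The potential mimics ωB97M-V in def2-TZVPD. A shift fitted to DFT on similar steps lowered the energy of the saddle point by three tenths of a kcal/mol. Zero-point energy is left out of the electronic energies, while a hydrogen moves in this step.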